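Start with what you can read off the drawing: `C/[N+:1]([CH2-:8])=[CH:6]/[C:5](C)=O.FC(F)(F)C[C:9]#[CH:3]>>C[N:1]1[CH2:8][CH:3]=[C:9](CC(F)(F)F)[C@@H:6]1[C:5](C)=O`. Which groups sit on the reacting atoms? In `C/[N+:1]([CH2-:8])=[CH:6]/[C:5](C)=O`, C6 carries the methyl ketone through C5 and C8 is a bare methylene end. N1 bears the formal positive charge and C8 the formal negative one. In the alkyne `FC(F)(F)C[C:9]#[CH:3]`, C3 carries only its hydrogen, and C9 carries a methylene with the trifluoromethyl group on it. Two bonds form, C6-C9 and C8-C3. The drawn product holds a five-membered ring with one nitrogen in it.

What is changed in the second member? Swap that alkyne for `COCC[C:9]#[CH:3]`. C9 again carries a methylene, and the methoxymethyl group now stands on it. So the change sits one carbon away from C9, an atom that gains a bond, and the other molecule stays as it was.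

What would you predict from that alone? The forecaster reasoned that the three fluorines would drain electron density from the triple bond across the one methylene. It reasoned that C9 would then be a better acceptor for C6. The ether oxygen was thought to lie too far from C9 to act on the triple bond. The forecaster expected the trifluoromethyl member to have the lower barrier and guessed a size for the gap.

Unless something else is named, barriers are counted from the separated molecules and given in electronic energy, in the gas phase, at ωB97M-V/def2-TZVP//B3LYP-D3(BJ)/def2-SVP. The blind forecast that the trifluoromethyl member would have the lower barrier holds: the barrier in electronic energy above the separated molecules at ωB97M-V/def2-TZVP//B3LYP-D3(BJ)/def2-SVP in the gas phase for the trifluoromethyl member, 5.1 kcal/mol, is lower than that for the methoxymethyl member, 7.9 kcal/mol. On the size of the gap, the blind forecast of 1.5 kcal/mol for the gap by which the trifluoromethyl member would lie below the other, both barriers taken in electronic energy above the separated molecules at ωB97M-V/def2-TZVP//B3LYP-D3(BJ)/def2-SVP in the gas phase, came out 1.3 kcal/mol too small, which counts as a hit. Read from one member to the other, the barrier in electronic energy above the separated molecules at ωB97M-V/def2-TZVP//B3LYP-D3(BJ)/def2-SVP in the gas phase of the methoxymethyl member lies 2.8 kcal/mol above that of the trifluoromethyl member.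

Now open up the two transition states. Bond orders are Wiberg bond orders in the IAO basis and charges are IAO charges, at B3LYP-D3(BJ)/def2-SVP. The transition state is early in both members. The changed chain stands on the carbon next to C9. What do you find at C6-C9, then? The two members are about the same in the C6-C9 distance, the charge on C6, the charge on C8 and the charge on C9, all at the transition state.

Move on to the other end of the alkyne. How long is C8-C3, the new bond at the carbon with the hydrogen? C8-C3 at the transition state of the trifluoromethyl member, 2.29 Å, is longer than that bond at the transition state of the methoxymethyl member, 2.23 Å. And inside each transition state, how do the two new bonds stand to each other? C6-C9 at the transition state of the trifluoromethyl member, 2.60 Å, is longer than C8-C3, 2.29 Å. In the methoxymethyl member, C6-C9 at the transition state of the methoxymethyl member, 2.60 Å, is longer than C8-C3, 2.23 Å.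

What charge sits on C3, the atom at that end? The charge on C3 at the transition state of the methoxymethyl member, -0.26 e, is more negative than that at the transition state of the trifluoromethyl member, -0.23 e.

Where does the step end, once both bonds have formed? The reaction energy in electronic energy between the separate, relaxed molecules of the two sides at ωB97M-V/def2-TZVP//B3LYP-D3(BJ)/def2-SVP in the gas phase for the trifluoromethyl member, -73.6 kcal/mol, is lower than that for the methoxymethyl member, -72.0 kcal/mol.

Finally, look at the barriers from the method that supplied the geometries. The barrier in electronic energy above the separated molecules at B3LYP-D3(BJ)/def2-SVP in the gas phase for the trifluoromethyl member, 0.3 kcal/mol, is lower than that for the methoxymethyl member, 2.1 kcal/mol.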